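`N#Cc1ccc([C@H:1]2[CH2:8][CH:9]=[N:5]2)cc1>>N#Cc1ccc(/[CH:1]=[N:5]/[CH:9]=[CH2:8])cc1`

`Fc1ccc([C@@H:1]2[CH2:8][CH:9]=[N:5]2)cc1>>Fc1ccc(/[CH:1]=[N:5]/[CH:9]=[CH2:8])cc1`

Taken from left to right as drawn, each of the two reactions is a four-electron ring opening of a 1-azetine.

The single change between the two structures lies at the para position of the benzene ring: the 4-cyanophenyl member carries a cyano group there, and the 4-fluorophenyl member carries a fluorine atom. The left-hand side of each reaction is a four-membered ring of three carbon atoms and one nitrogen atom, with one double bond in the ring. In both members, C1 bears the substituted phenyl ring and is bonded to C8 and N5, C8 is bonded to C9, and C9 is bonded to N5 by the double bond. The right-hand side of each reaction is an open chain with the connectivity C1, N5, C9, C8, in which C8 is a terminal methylene carbon. The C8-C1 bond is lost. N5-C1 rises to a double bond. C8-C9 rises to a double bond. C9-N5 drops to a single bond. On each side, the changed group sits on neither C1 nor any other atom whose bonds change, nor next to one. It stands further off, across the benzene ring from the ring carbon bonded to C1.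

Only the medium changes; the reaction energies stay electronic and at B3LYP-D3(BJ)/def2-SVP; lower means more negative or less positive, and a lower member is named only where the two differ by more than 1.0 kcal/mol; structures are not part of the comparison: reactants and products are the gas-phase ones in both media; for both members the reaction energy is taken between the reactant and the product, each at its lowest located minimum, right-hand side less left-hand side.

Taken in the gas phase, the reaction energy is -15.2 kcal/mol in the 4-cyanophenyl member's case and -16.2 kcal/mol in the 4-fluorophenyl member's; the two differ by 1.0 kcal/mol: too close to call.

The 4-cyanophenyl member's reaction energy in a conductor-like polarizable continuum model of toluene amounts to -14.5 kcal/mol, the 4-fluorophenyl member's to -15.7 kcal/mol; the two differ by 1.2 kcal/mol, with the 4-fluorophenyl member the lower.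

Run the 4-fluorophenyl member's reaction forwards and the 4-cyanophenyl member's backwards, on paper: the energy of that exchange is the 4-fluorophenyl member's reaction energy less the 4-cyanophenyl member's.

Putting the conductor-like model of toluene in place of the gas phase shifts the 4-cyanophenyl member's reaction energy by +0.7 kcal/mol and the 4-fluorophenyl member's by +0.5 kcal/mol; the difference was -1.0 kcal/mol and becomes -1.2 kcal/mol: a change of 0.2 kcal/mol.

The count for this class covers 313 pairs built from 264 reactions: a pair's difference changes by a median of 0.2 kcal/mol, against 0.5 kcal/mol for a reaction energy alone, both as sizes; in eight pairs out of ten the change is 0.5 kcal/mol or less; of 232 pairs with a lower member in the gas phase, that member is still the lower in the conductor-like model of toluene in 225, the other one in none, and the call is too close in 7; the pairs counted for the class include this pair.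

Given a further pair from this class, no correction is applied: the difference in the gas phase is taken over in the conductor-like model of toluene, and eight times out of ten that misses by 0.5 kcal/mol or less; the lower member stays the lower in 225 of 232 pairs that can be ranked; one reaction energy alone shifts by 0.5 kcal/mol in the median, at least double the 0.2 kcal/mol of a difference; whether the continuum model is right in itself, these counts do not say.

This pair's own difference changes by 0.2 kcal/mol between the two settings, within the rule's 0.5 kcal/mol; in the gas phase no lower member can be named, while in the conductor-like model of toluene the 4-fluorophenyl member lies lower.

How often such an estimate holds was counted on some computed cases of the class; for further cases it may hold less often.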